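Here is the step you have in front of you today: `C[C:1](/[CH:9]=[CH:5]/O)=[CH:8]\N>>C[C:1]1=[CH:9][CH:5](O)[CH:8]1N`. Which groups sit at the reacting carbons? C1 carries a methyl group, C8 an amino group, C5 a hydroxyl group, and C9 a hydrogen. The steps classed with this one are steps that start from one molecule, taken from a public data set and computed anew; they share one pattern of bonds with it: a carbon-carbon bond forms, a carbon-carbon single bond becomes a double bond and two carbon-carbon double bonds become single bonds. Membership goes by the changing bonds and by which of them share an atom, not by what else the molecule bears; the largest member has 10 non-hydrogen atoms.

What is the reactant, then? It is an open-chain diene, and you can trace its four carbons in the order C8, C1, C9, C5, with double bonds at C1-C8 and C5-C9 and a single bond at C1-C9 between them. Which atoms have to meet? Look at the two ends of that chain, C5 and C8: the C5-C8 bond forms. C1-C8 drops to a single bond, C5-C9 drops to a single bond, and C1-C9 rises to a double bond. At the saddle point the reacting atoms form a ring of four atoms. And what do you get? The product is a cyclobutene, a carbocycle of four ring atoms. C5 and C8 now have four single bonds each, while C1 and C9 are the two alkene carbons of the ring.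

Electronic energies in the gas phase, barriers from the minimum at the reactant end of the path; both levels on geometries from B3LYP-D3(BJ)/def2-SVP. The barrier of this step: 31.8 kcal/mol at B3LYP/def2-SVP; 31.5 kcal/mol at B3LYP-D3(BJ)/def2-SVP; the move, -0.3 kcal/mol. Among the 388 steps of its class computed alike the median move is -0.5 kcal/mol; between -1.2 kcal/mol and +0.1 kcal/mol lie eight of ten: this step lies inside that span. In the median the class hardly moves, by -0.5 kcal/mol: what matters is the allowance; the barrier at B3LYP-D3(BJ)/def2-SVP of a next step computed alike is estimated by its barrier at B3LYP/def2-SVP with the class's median added, give or take 0.7 kcal/mol: of the steps counted, eight of ten or more bear that out. With nothing added this step's barriers at B3LYP/def2-SVP and at B3LYP-D3(BJ)/def2-SVP lie 0.3 kcal/mol apart; the sum with the median, 31.3 kcal/mol, is 0.2 kcal/mol off, within the allowance. This step is itself among the 388 steps counted.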